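Start with the drawing. The alkene partner is `CC(=O)OC[C:9]1=[CH:5]CCCC1`, a six-membered ring with one double bond, between C5 and C9. C9 carries the acetoxymethyl arm and one ring carbon, and it has no hydrogen. C5 carries one hydrogen and one ring carbon. The ester oxygen is bound to the methylene of that arm, one carbon away from C9. The other partner is `[CH:3]#[N+:1][NH-:8]`, a chain of three atoms: C3 with one hydrogen, the central N1 with a formal plus charge, and N8 with one hydrogen and a formal minus charge. Its two ends, C3 and N8, are the atoms that take up new bonds.

Two ends meet two alkene carbons, and that allows two pairings. The acetoxymethyl-bearing carbon at carbon path is drawn as `[CH:3]#[N+:1][NH-:8].CC(=O)OC[C:9]1=[CH:5]CCCC1>>CC(=O)OC[C@@:9]12CCCC[C@@H:5]1[NH:8][N:1]=[CH:3]2`. There C3-C9 and N8-C5 form. The acetoxymethyl-bearing carbon at nitrogen path is drawn as `[CH:3]#[N+:1][NH-:8].CC(=O)OC[C:9]1=[CH:5]CCCC1>>CC(=O)OC[C@:9]12CCCC[C@H:5]1[CH:3]=[N:1][NH:8]2`. There C3-C5 and N8-C9 form. Both products hold a new five-membered ring made of C3, N1, N8, C5 and C9, fused to the old six-membered ring. In both, the bond between C5 and C9 drops to a single bond, and C3-N1, drawn triple in the starting material, is drawn double in the product. Both products keep the hydrogen on C3, the hydrogen on N8 and the hydrogen on C5. The two differ in one respect: C9, the carbon with the acetoxymethyl arm, is bonded to C3 in one product and to N8 in the other.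

The forecaster reasoned that C3 would be the electrophilic end of the chain. It argued that the alkene would act as the nucleophile toward C3. It thought that attack by C5 on C3 would leave positive character on C9. It reasoned that tertiary C9 would carry that character better than secondary C5 would. The forecaster also argued that the acetoxymethyl arm would leave C3 less room at C9 than at C5. It expected that the slender nitrogen end would go to C9 instead. The forecaster expected that the acetoxymethyl-bearing carbon at nitrogen path would have the lower barrier.

Unless the sentence names something else, read every energy as electronic energy at ωB97M-V/def2-TZVP on geometries from B3LYP-D3(BJ)/def2-SVP in the gas phase and every barrier as measured from the separated molecules. The blind forecast that the acetoxymethyl-bearing carbon at nitrogen path would have the lower barrier does not hold: the barrier in electronic energy above the separated molecules at ωB97M-V/def2-TZVP//B3LYP-D3(BJ)/def2-SVP in the gas phase on the acetoxymethyl-bearing carbon at nitrogen path, 9.1 kcal/mol, and that on the acetoxymethyl-bearing carbon at carbon path, 10.1 kcal/mol, are about the same.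

Now to the transition states, where each path has a ring of five reacting atoms. Reading them takes bond orders, and the bond orders are of Wiberg's kind, in the IAO basis, at B3LYP-D3(BJ)/def2-SVP. What share of each new bond is in place at the saddle point? Start with the pairing that puts C3 on C9. C3-C9 has made 29% of its change in bond order at the transition state of the acetoxymethyl-bearing carbon at carbon path, and N8-C5 has made 23% of its change in bond order. Now the pairing that puts C3 on C5. C3-C5 has made 30% of its change in bond order at the transition state of the acetoxymethyl-bearing carbon at nitrogen path, and N8-C9 has made 24% of its change in bond order. Seen from the bonds, the transition state is early in both paths. The two paths are about the same in the mean share of their change in bond order that the two forming bonds have made and the synchronicity, all at the transition state.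

Where do the two products land? The ring that holds C3-C9 comes to a reaction energy of -67.2 kcal/mol in electronic energy between the separate, relaxed molecules of the two sides at ωB97M-V/def2-TZVP//B3LYP-D3(BJ)/def2-SVP in the gas phase on the acetoxymethyl-bearing carbon at carbon path. The ring that holds C3-C5 comes to a reaction energy of -68.2 kcal/mol in electronic energy between the separate, relaxed molecules of the two sides at ωB97M-V/def2-TZVP//B3LYP-D3(BJ)/def2-SVP in the gas phase on the acetoxymethyl-bearing carbon at nitrogen path.

Back to the two saddle points. Set side by side, the barrier in electronic energy above the separated molecules at ωB97M-V/def2-TZVP//B3LYP-D3(BJ)/def2-SVP in the gas phase of the acetoxymethyl-bearing carbon at carbon path and that of the acetoxymethyl-bearing carbon at nitrogen path lie 0.9 kcal/mol apart, which counts as about the same. On these numbers, the acetoxymethyl-bearing carbon at nitrogen path and the acetoxymethyl-bearing carbon at carbon path lie too close to name a winner. Beside these stands a second pair of barriers, and the barrier in electronic energy above the separated molecules at B3LYP-D3(BJ)/def2-SVP in the gas phase on the acetoxymethyl-bearing carbon at carbon path, 5.9 kcal/mol, is higher than that on the acetoxymethyl-bearing carbon at nitrogen path, 4.0 kcal/mol.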